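`C/[N:1]=[C:2](\C)[O:6][c:9]1ccccc1Br`

The bond C9-N1 has to be made and the bond C9-O6 has to be broken in `C/[N:1]=[C:2](\C)[O:6][c:9]1ccccc1Br>>C[N:1]([C:2](C)=[O:6])[c:9]1ccccc1Br`. As drawn, from left to right, this step is a Chapman rearrangement. Reactant and product are isomers, each a single neutral molecule with no formal charge on any atom. On the left stands an aryl imidate. Its four reacting atoms form a chain: C9 of the aromatic ring, then O6, then C2, then N1. N1 carries a methyl group and is joined to C2 by a double bond, while C2 bears another methyl group and is singly bonded to O6. C9 carries no hydrogen, and the ring carbon directly beside it bears the bromine. On the right stands an amide. C2 is its carbonyl carbon, bearing a methyl group, with O6 as the carbonyl oxygen. N1 is bonded to three carbons: its methyl carbon, C2 and the ring carbon C9, and it carries no hydrogen. O6 has lost its link to the ring and is bonded to C2 alone. C9 passes from O6 to N1, the two atoms attached to C2. O6-C2 rises to a double bond, and C2-N1 drops to a single bond. A reaction energy is the difference between the reactant and the product, each at its lowest located minimum; electronic energies in the gas phase are used throughout; one set of geometries, optimised at B3LYP-D3(BJ)/def2-SVP, serves both levels. The reaction energy of this step is -21.7 kcal/mol at B3LYP-D3(BJ)/def2-SVP, -20.1 kcal/mol at B3LYP-D3(BJ)/def2-TZVP; the shift is +1.6 kcal/mol. In this class, with 151 steps counted, the same change of level shifts the reaction energy by +1.0 kcal/mol in the median, by +0.2 kcal/mol to +1.6 kcal/mol in eight of ten; this step is among those counted and lies at the upper end of that span. For a further step of this class, add 1.0 kcal/mol to the value at B3LYP-D3(BJ)/def2-SVP, and the result estimates that step's reaction energy at B3LYP-D3(BJ)/def2-TZVP, give or take 0.8 kcal/mol (how far that span reaches from its median); that margin is on the change of level alone. Worked on this step, -21.7 kcal/mol plus 1.0 kcal/mol makes -20.7 kcal/mol, where B3LYP-D3(BJ)/def2-TZVP gives -20.1 kcal/mol, a gap of 0.6 kcal/mol, inside the margin.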